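`FC(F)(F)O[CH2:3][C:9][Cl:1]`

Look at what sits around the reacting atoms: you see a trifluoromethoxy group on C3 and a chlorine, Cl1, on the neighbouring carbon C9: `FC(F)(F)O[CH2:3][C:9][Cl:1]>>FC(F)(F)O/[CH:3]=[CH:9]\[Cl:1]`. As drawn, from left to right, this step is a 1,2-shift of hydrogen in a singlet carbene. What is the molecule on the left? It is a carbene: as drawn, C9 carries two bonds, one to C3 and one to Cl1, while C3 carries the oxygen of the trifluoromethoxy group, H3 and one further hydrogen. And on the right? You have an alkene, drawn with the oxygen and Cl1 cis across its double bond. Which bonds change? H3 passes from C3 to C9: H3-C9 is the new bond on the product side, and H3-C3 is gone. C3-C9 rises to a double bond. What sits at each end of it? C3 holds the oxygen and one hydrogen, and C9 holds Cl1 and the former H3.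

Both levels are run on one set of geometries, from B3LYP-D3(BJ)/def2-SVP; a reaction energy is the difference between the reactant and the product, each at its lowest located minimum; the energies are electronic, in the gas phase. At B3LYP-D3(BJ)/def2-SVP this step's reaction energy is -60.0 kcal/mol; at ωB97M-V/def2-TZVP it is -56.7 kcal/mol; that is a shift of +3.3 kcal/mol. Over 117 counted steps of this class, the shift has a median of +3.7 kcal/mol, eight of ten from +2.6 kcal/mol to +5.4 kcal/mol; this step, one of those counted, lies inside that span. On a further step of the class, add 3.7 kcal/mol to its reaction energy at B3LYP-D3(BJ)/def2-SVP to estimate the one at ωB97M-V/def2-TZVP, allowing 1.7 kcal/mol, that span's farthest reach from its median; the margin tells how well the one level can stand in for the other in this class, not how accurate either is. This step by the rule: -60.0 kcal/mol plus 3.7 kcal/mol comes to -56.3 kcal/mol; the value computed at ωB97M-V/def2-TZVP is -56.7 kcal/mol, a gap of 0.4 kcal/mol, inside the margin.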